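In `[H]/N=[CH:7]/OC[C:5](N)=[O:1]>>[H]/N=[C:7]1/OC[C@@:5]1(N)[OH:1]`, which atoms carry C5-C7 and O1-H7, the bonds to be made, and C7-H7, the bond to be broken?

In this step a carbon-carbon bond forms, a hydrogen-oxygen bond forms, a carbon-hydrogen bond breaks and a carbon-oxygen double bond becomes a single bond; the steps of its class, steps that start from one molecule, taken from two public data sets and computed anew, all share this pattern of bonds between the same elements. Of a structure only the changing bonds, and which of them have an atom in common, decide on membership; 10 non-hydrogen atoms is the largest member's size.

Start with the reactant, which is one open chain. At one end stands C7, which carries H7, a double bond to a nitrogen with a hydrogen of its own, and a single bond to the chain oxygen. That oxygen is joined to a methylene carbon, and this carbon is joined to C5, the carbon of the amide group at the other end of the chain. C5 bears an amino group and its double bond to O1.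

In the step, C7-H7 breaks and the former H7 is bound to O1 in the new bond O1-H7. C5-C7 forms and joins the two carbons, and C5-O1 drops to a single bond. At the saddle point C5, C7, H7 and O1 form a ring of four atoms.

The product holds a new ring of four atoms, made up of C7, the chain oxygen, the methylene carbon and C5. C7 now bears the doubly bonded nitrogen and C5, while C5 bears the amino group and a hydroxyl group, and it is a stereocentre as drawn.

In this class one molecule passes through the saddle point; its barriers here are measured from the minimum at the reactant end of the path, at B3LYP-D3(BJ)/def2-SVP, gas phase, on that level's own geometries and harmonic frequencies. Zero-point energy is what a molecule's vibrations keep at absolute zero; a barrier takes in its change from starting point to saddle point. This step has an electronic barrier of 69.5 kcal/mol; with zero-point energy it stands at 67.3 kcal/mol: a correction of -2.2 kcal/mol. 96 of this class's steps give a median correction of -3.5 kcal/mol; their middle four fifths span -4.5 kcal/mol to -2.6 kcal/mol; the step told here lies over that range. For a further step of the class: its electronic barrier less 3.5 kcal/mol, margin 1.0 kcal/mol: enough in at least four of five counted steps. The rule's answer for this step is 66.0 kcal/mol, the calculated barrier 67.3 kcal/mol; they part by 1.3 kcal/mol: outside the margin.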